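`FC(F)(F)[C:8]#[N+:4][O-:9].CCS(=O)(=O)[C:7]#[N:1]`

The ring in which the bonds change at the saddle point has five atoms, C8, N4, O9, C7 and N1, and they come from the two molecules of this reaction: `FC(F)(F)[C:8]#[N+:4][O-:9].CCS(=O)(=O)[C:7]#[N:1]>>CCS(=O)(=O)[c:7]1[o:9][n:4][c:8](C(F)(F)F)[n:1]1`. As drawn, from left to right, this step is a 1,3-dipolar cycloaddition of a nitrile oxide to a nitrile.

The left-hand molecule, `[O-:9][N+:4]#[C:8]C(F)(F)F`, is trifluoroacetonitrile oxide, and its working part is a chain of three atoms: C8, N4 and O9. C8 carries a trifluoromethyl group and is joined to N4 by a triple bond. N4 bears a formal positive charge. O9 is joined to N4 by a single bond and bears a formal negative charge. The second molecule, `CCS(=O)(=O)[C:7]#[N:1]`, is ethanesulfonyl cyanide, and it carries no formal charges. Its cyano group consists of C7 and N1, joined by a triple bond. C7 is bonded directly to the sulfur of an ethylsulfonyl group, a sulfur that holds two oxo oxygens and an ethyl chain. N1 is the open end of the cyano group and has no substituent.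

Two bonds form, and they tie the ends of the three-atom chain to the two ends of the cyano group. C8-N1 forms between the carbon of the nitrile oxide and the nitrogen of the nitrile. O9-C7 forms between the oxygen and the cyano carbon. C8-N4 drops from a triple bond to a double bond, and N1-C7 drops from a triple bond to a double bond as well. N4 and O9 remain neighbours. The trifluoromethyl and ethylsulfonyl groups keep their bonds to C8 and C7 unchanged.

The product, `CCS(=O)(=O)[c:7]1[n:1][c:8](C(F)(F)F)[n:4][o:9]1`, is a neutral oxadiazole: a new five-membered ring that holds one oxygen and two nitrogens, with the trifluoromethyl group on C8, the ethylsulfonyl group on C7, and the formal charges on N4 and O9 gone.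

Counted from the separated molecules; in this class two molecules meet at the saddle point; all at B3LYP-D3(BJ)/def2-SVP, geometries and harmonic frequencies too, as ideal gases at 298.15 K and 1 atm each. From electronic to Gibbs free energy a barrier adds three changes: zero-point energy, thermal enthalpy, and entropy times minus the temperature. The barrier goes from 7.2 kcal/mol in electronic energy to 20.6 kcal/mol in free energy: by +13.4 kcal/mol. The entropy term alone comes to +13.2 kcal/mol: at the saddle point two molecules move as one unit, and free motion has turned into vibration. 56 reactions counted for the class: a median correction of +12.7 kcal/mol, four in five between +11.7 kcal/mol and +13.6 kcal/mol; here it lies inside that range. Adding 12.7 kcal/mol to the electronic barrier of each of these reactions gave the one in free energy to within 1.0 kcal/mol in at least four cases in five: the margin to keep. For this reaction the sum is 19.9 kcal/mol, the computed barrier 20.6 kcal/mol: a gap of 0.7 kcal/mol, inside the margin.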